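The drawn reaction is `o1nc(cc1[C@@H]1NCC[CH2:1]1)-c1ccccc1.c1c2C(=O)[N:9]([O:7])C(c2ccc1)=O>>c1([C@@H]2NCC[CH:1]2)cc(-c2ccccc2)no1.c1ccc2c(C([N:9]([OH:7])C2=O)=O)c1`. The substrate carries a five-membered ring with one nitrogen and four carbons. One of the ring carbons bears an isoxazole, and the isoxazole bears a phenyl ring. C1 is the ring carbon next to the one bearing the isoxazole, and it carries H1. In the phthalimide oxyl, O7 is bonded to N9. On the right of the arrow, C1-H1 breaks and H1-O7 forms, so the former H1 is bonded to O7. Read left to right, the step is a hydrogen atom transfer to the phthalimide N-oxyl radical.

How high should the barrier be, judged from the structures alone? The forecaster had the drawings, the changing bonds, the method and the questions, but no number. The forecaster reasoned that C1 was a beta position of the ring nitrogen and not the activated position next to it. The radical at C1 should then get no lone-pair stabilisation and no conjugation. The forecaster reasoned that the oxyl radical was stabilised by its nitrogen lone pair. The new hydroxyl bond was thought to be weaker than a secondary carbon-hydrogen bond. The step should then cost energy, and the barrier should exceed that cost by an intrinsic contribution.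

What should the transition state look like? The forecaster reasoned that a step costing energy would have a late transition state. It expected H1 to lie closer to O7 than to C1. The forecaster pictured C1-H1 as stretched and H1-O7 as nearly formed.

Now the height. The zero is the complex of both partners, with gas-phase electronic energy. A neural network potential named OrbMol v2 supplied the energies and coordinates. The potential approximates ωB97M-V with def2-TZVPD. A small network taught on like steps at the potential's target DFT level adjusted the electronic energies and left the geometries unchanged. The step faces a 26.0 kcal/mol barrier. The blind forecast of 18.0 kcal/mol for the barrier proved 8.0 kcal/mol too low. The barrier counts from one arrangement and conformer of the partners, and a lower one is not ruled out.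

What does the step cost overall? The calculation assigns it a 16.5 kcal/mol reaction energy, between the two end minima, the products lying together as one complex.

What happens at the oxygen that receives H1? The optimised structures have N9-O7 measuring 1.25 Å at the path's reactant end, N9-O7 measuring 1.33 Å at the transition state and N9-O7 measuring 1.36 Å at the product end of the path.

Where does the transition state place H1? The product structure has H1-O7 measuring 0.97 Å at the path's product end, and the saddle point shows H1-O7 at 1.19 Å at the saddle point. The forecast of 1.19 Å for H1-O7 turned out right to the printed digit.

The bond that breaks remains. The reactant has C1-H1 of length 1.09 Å in the path's first minimum, and the saddle point shows C1-H1 measuring 1.34 Å at the transition state. The forecast of 1.34 Å for C1-H1 turned out right to the printed digit. Electronic energies include no zero-point energy, and a hydrogen moves in this step.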